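`c1cc[c:5]([O:6]/[CH:3]=[N:9]/c2cccnc2)cc1>>c1cc[c:5]([N:9](c2cccnc2)[CH:3]=[O:6])cc1`

`Fc1ccccc1/[N:9]=[CH:3]/[O:6][c:5]1ccccc1>>Fc1ccccc1[N:9]([CH:3]=[O:6])[c:5]1ccccc1`

Read from left to right, both reactions drawn here are of one class: each is a Chapman rearrangement.

The 3-pyridyl member and the 2-fluorophenyl member have the same reacting core: an unsubstituted phenyl ring whose carbon C5 is bound to O6, O6 bound to C3, and C3, which carries one hydrogen, joined by a double bond to N9. Each reactant is an imidate of formic acid, with a phenoxy group on C3 and an aryl group on N9. In the reaction the phenyl ring is transferred from oxygen to nitrogen: the C5-N9 bond forms and the C5-O6 bond breaks, in the same step. C3 stays bound to O6 and to N9, while O6-C3 rises to a double bond and C3-N9 drops to a single bond. The one group that differs is the aryl ring on N9, an atom that gains a bond in the rearrangement. In the 3-pyridyl member, one carbon separates the ring nitrogen from the ring carbon bound to N9. In the 2-fluorophenyl member, the fluorine stands on the ring carbon next to the one bound to N9. Neither the ring nitrogen nor the fluorine is a reacting atom. Each product is a formamide in which N9 carries the formyl group of C3 and O6, the phenyl ring through C5, and the aryl ring it already held in the reactant.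

Each structure is the one optimised at B3LYP-D3(BJ)/def2-SVP, whatever the level of its energy; the barriers are told in electronic energy, in the gas phase; which barrier is the lower is said only for gaps over 1.0 kcal/mol; either member's barrier starts from the reactant at its lowest located minimum. At B3LYP-D3(BJ)/def2-SVP, the 3-pyridyl member has a barrier of 45.0 kcal/mol and the 2-fluorophenyl member one of 43.1 kcal/mol: the two lie 1.9 kcal/mol apart, and the 2-fluorophenyl member has the lower barrier. The 3-pyridyl member comes to a barrier of 45.6 kcal/mol at ωB97M-V/def2-TZVP, the 2-fluorophenyl member to one of 44.5 kcal/mol: the 2-fluorophenyl member has the lower one, by 1.1 kcal/mol. With the change of level the 3-pyridyl member's barrier moves by +0.6 kcal/mol and the 2-fluorophenyl member's by +1.4 kcal/mol; with its sign, as the 2-fluorophenyl member's barrier less the 3-pyridyl member's, the gap reads -1.9 kcal/mol and then -1.1 kcal/mol: a move of 0.8 kcal/mol. Among 178 counted pairs that 132 reactions of the class form, the sizes of the moves have these medians: 0.5 kcal/mol for a barrier, 0.5 kcal/mol for a gap; for eight of ten gaps the move is 1.0 kcal/mol or less; of the 99 pairs whose gap is called at B3LYP-D3(BJ)/def2-SVP, the order is kept at ωB97M-V/def2-TZVP by 79, turned round by none and too close to call for 20; the count holds this pair too. For a further pair of this class, the estimate of the gap at ωB97M-V/def2-TZVP is the gap at B3LYP-D3(BJ)/def2-SVP, to within 1.0 kcal/mol in eight cases of ten; a single barrier moves no further here than a gap: 0.5 kcal/mol in the median against 0.5 kcal/mol; these numbers leave aside how near either level comes to the truth. Here the gap moves by 0.8 kcal/mol and so lies within the 1.0 kcal/mol that eight of ten keep; the 2-fluorophenyl member has the lower barrier at B3LYP-D3(BJ)/def2-SVP and at ωB97M-V/def2-TZVP alike: the order holds.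

How often such an estimate holds was counted on some computed cases of the class; for further cases it may hold less often.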